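One group separates `C[Si](C)(C)Cc1ccc[n:6][c:9]1[N:7]=[N+:1]=[N-:5]` from `[N-:5]=[N+:1]=[N:7][c:9]1[n:6]cccc1OC(F)(F)F`: the (trimethylsilyl)methyl group of the first stands where the second carries a trifluoromethoxy group. Everything else is shared, namely a pyridine ring with an azide chain on C9, the carbon bonded to the ring nitrogen N6. The varied group sits on the ring carbon next to C9. That carbon forms and breaks nothing in the reaction, while its neighbour C9 is a reacting atom.

In both reactions the chain runs from C9 through N7 and N1 to N5, and N6-N5 forms. The new ring has five members, four of them nitrogen, and is fused to the pyridine ring. C9-N7 and N1-N5 both end up inside it.

What does a change at this position do to the barrier of the ring closure? How long is N6-N5 at each transition state? Where does each member's step end?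

For the energies, what follows is electronic energy at ωB97M-V/def2-TZVP on geometries from B3LYP-D3(BJ)/def2-SVP in the gas phase wherever nothing else is named, with each barrier counted from the reactant at its lowest located minimum. In the calculation, from the (trimethylsilyl)methyl member to the trifluoromethoxy member the barrier in electronic energy above the reactant at its lowest located minimum at ωB97M-V/def2-TZVP//B3LYP-D3(BJ)/def2-SVP in the gas phase goes up by 2.5 kcal/mol, from 19.9 kcal/mol to 22.4 kcal/mol.

Now each transition state, one member beside the other. C9 links the carbon bearing the varied group to N6, and N6 is one end of the new bond. The bond to ask about now is N6-N5. How far has the ring closure come at each saddle point? On the question of how far the bonds have changed, the bond orders are of Wiberg's kind, in the IAO basis, at B3LYP-D3(BJ)/def2-SVP. The transition state is early in both members.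

And the new bond itself? In the optimised structures, N6-N5 at the transition state of the (trimethylsilyl)methyl member, 2.02 Å, is longer than that bond at the transition state of the trifluoromethoxy member, 1.97 Å.

Both members end in the fused product. At that end of the step, the reaction energy in electronic energy between the separate, relaxed molecules of the two sides at ωB97M-V/def2-TZVP//B3LYP-D3(BJ)/def2-SVP in the gas phase for the (trimethylsilyl)methyl member, -6.6 kcal/mol, is lower than that for the trifluoromethoxy member, -2.6 kcal/mol.

Beside the first pair of barriers the calculation holds a second pair, and the barrier in electronic energy above the reactant at its lowest located minimum at B3LYP-D3(BJ)/def2-SVP in the gas phase for the (trimethylsilyl)methyl member, 20.0 kcal/mol, is lower than that for the trifluoromethoxy member, 22.5 kcal/mol.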